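`O=[C:9]([N:7]=[N+:5]=[N-:2])[C:1]1(c2ccc(Br)cc2)CCC1>>[N:2]#[N:5].O=[C:9]=[N:7][C:1]1(c2ccc(Br)cc2)CCC1`

`O=[C:9]([N:7]=[N+:5]=[N-:2])[C:1]1(C2OCCO2)CCC1>>[N:2]#[N:5].O=[C:9]=[N:7][C:1]1(C2OCCO2)CCC1`

Taken from left to right as drawn, the one reaction is a Curtius rearrangement and so is the other.

Both reactions share one core. The left-hand side is a single molecule, an acyl azide: its carbonyl carbon C9 is bonded to C1 of a four-membered carbon ring and carries the azide chain N7, N5, N2. The right-hand side is two molecules: dinitrogen, made of N2 and N5, and an isocyanate, whose chain of N7, C9 and oxygen is bonded to C1 of that four-membered ring.

The bond changes are the same for both members. C1-N7 forms as the one new bond. C1-C9 breaks, and N7-N5 breaks. C9-N7, single on the left-hand side, rises to a double bond. N5-N2 is drawn double on the left-hand side and triple on the right-hand side. The formal charges on N5 and N2 are gone on the right-hand side.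

One group is changed, and it stands on C1. The 4-bromophenyl member has there a benzene ring, bonded through the ring carbon across from the bromine. The 1,3-dioxolan-2-yl member has a five-membered ring with two oxygens, bonded through the carbon between them. On both sides of each reaction the group sits directly on C1, an atom whose bonds change: next to C9 on the left-hand side, next to N7 on the right-hand side.

For both members the reaction energy is taken between the separate, relaxed molecules of the two sides, right-hand side less left-hand side; neither the kind of energy nor the level changes: each number is an electronic reaction energy at B3LYP-D3(BJ)/def2-SVP; lower means more negative or less positive, and a lower member is named only where the two differ by more than 1.0 kcal/mol; the structures of reactants and products were optimised once, in the gas phase, and both media use them.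

The 4-bromophenyl member has a reaction energy of -43.4 kcal/mol in the gas phase, the 1,3-dioxolan-2-yl member one of -48.7 kcal/mol: a difference of 5.3 kcal/mol, and the 1,3-dioxolan-2-yl member lies lower.

The reaction energies in a conductor-like polarizable continuum model of acetonitrile are -42.9 kcal/mol (the 4-bromophenyl member) and -47.3 kcal/mol (the 1,3-dioxolan-2-yl member): the 1,3-dioxolan-2-yl member is lower in reaction energy by 4.4 kcal/mol.

The 1,3-dioxolan-2-yl member's reaction energy less the 4-bromophenyl member's equals the energy of an exchange on paper, in which the 1,3-dioxolan-2-yl member's reaction runs forwards and the 4-bromophenyl member's backwards.

The step from the gas phase to the conductor-like model of acetonitrile changes the reaction energy of the 4-bromophenyl member by +0.5 kcal/mol and that of the 1,3-dioxolan-2-yl member by +1.4 kcal/mol; the difference between the two changes by 0.9 kcal/mol, from -5.3 kcal/mol to -4.4 kcal/mol.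

Within the class (297 counted pairs from 203 reactions), a pair's difference changes by a median of 0.4 kcal/mol, against 0.6 kcal/mol for a reaction energy alone, both as sizes; in eight pairs out of ten the change is 0.9 kcal/mol or less; a lower member can be named in the gas phase in 148 pairs: in the conductor-like model of acetonitrile the same member is lower in 124, the other in none, and the call is too close in 24; this pair was itself counted.

If a further pair from the class is to be judged, take the difference in the conductor-like model of acetonitrile to be its value in the gas phase: within 0.9 kcal/mol of that value eight times out of ten; in 124 of the 148 ranked pairs the lower member stays the same; for a single reaction energy the median shift is 0.6 kcal/mol, above the difference's 0.4 kcal/mol yet under two times that; the 0.9 kcal/mol reflects how the differences scatter, not how accurate the continuum model is.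

The rule, applied to this pair, misses by 0.9 kcal/mol, within the 0.9 kcal/mol allowed; the ranking is the same both times: the 1,3-dioxolan-2-yl member lies lower in the gas phase and in the conductor-like model of acetonitrile.

How often such an estimate holds was counted on some computed cases of the class; for further cases it may hold less often.

The gas-phase reaction energies are better taken from ωB97M-V/def2-TZVP, which on the same geometries gives -53.1 kcal/mol for the 4-bromophenyl member and -58.1 kcal/mol for the 1,3-dioxolan-2-yl member.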